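Drawn out, the step is `CCC[C:6]([CH:7]=[CH2:3])=[CH2:9].O=[N+]([O-])[CH:5]=[CH2:8]>>CCC[C:6]1=[CH:7][CH2:3][C@@H:5]([N+](=O)[O-])[CH2:8][CH2:9]1`. On the left, C6 carries the propyl chain and stands between C7 and C9, so the substituent sits on one of the two inner carbons. C3 and C9 are the bare methylene ends of that unit. In the partner, C5 carries the nitro group and C8 is a bare methylene end. Two bonds form, C3-C5 and C9-C8, and the product has a six-membered ring with the nitro group on C5. C7-C6 rises to a double bond. C3-C7 drops to a single bond, C6-C9 drops to a single bond and C5-C8 drops to a single bond. As drawn, from left to right, this step is a Diels-Alder reaction.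

At the saddle point the reacting atoms form a ring of six atoms, and the transition state is endo, with nitro as the reference group. The saddle point and the minima on both sides were optimised at B3LYP-D3(BJ)/def2-SVP in gas phase; every other level here is a single point on those geometries. How high is the climb to that saddle point? How far apart do the levels put it? The level is B3LYP-D3(BJ)/def2-SVP in the gas phase, the energies are given in electronic energy and a barrier is counted from the separated molecules, unless something else is named.

The optimised saddle point carries a 6.1 kcal/mol barrier at B3LYP-D3(BJ)/def2-SVP in the gas phase, in electronic energy, above the separated molecules. The single points in the other basis set begin with a 6.0 kcal/mol barrier at B3LYP-D3(BJ)/6-31G(d)//B3LYP-D3(BJ)/def2-SVP in the gas phase, in electronic energy, above the separated molecules. Next to it stands a 14.9 kcal/mol barrier at B3LYP/6-31G(d)//B3LYP-D3(BJ)/def2-SVP in the gas phase, in electronic energy, above the separated molecules. That basis set also carries a 9.1 kcal/mol barrier at M06-2X/6-31G(d)//B3LYP-D3(BJ)/def2-SVP in the gas phase, in electronic energy, above the separated molecules. In the basis set of the geometries, the remaining level gives a 10.7 kcal/mol barrier at ωB97X-D/def2-SVP//B3LYP-D3(BJ)/def2-SVP in the gas phase, in electronic energy, above the separated molecules.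

Now the reaction energies, with the levels in the same order. Going to the product, the calculation finds a -52.1 kcal/mol reaction energy at B3LYP-D3(BJ)/def2-SVP in the gas phase, in electronic energy, between the separate, relaxed molecules of the two sides. The first single point has a -51.8 kcal/mol reaction energy at B3LYP-D3(BJ)/6-31G(d)//B3LYP-D3(BJ)/def2-SVP in the gas phase, in electronic energy, between the separate, relaxed molecules of the two sides. Next comes a -45.3 kcal/mol reaction energy at B3LYP/6-31G(d)//B3LYP-D3(BJ)/def2-SVP in the gas phase, in electronic energy, between the separate, relaxed molecules of the two sides. The third entry is a -56.9 kcal/mol reaction energy at M06-2X/6-31G(d)//B3LYP-D3(BJ)/def2-SVP in the gas phase, in electronic energy, between the separate, relaxed molecules of the two sides. The series closes with a -59.7 kcal/mol reaction energy at ωB97X-D/def2-SVP//B3LYP-D3(BJ)/def2-SVP in the gas phase, in electronic energy, between the separate, relaxed molecules of the two sides.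

Back to the barriers, each set against the geometry's own level, in the same order. From B3LYP-D3(BJ)/def2-SVP to B3LYP-D3(BJ)/6-31G(d)//B3LYP-D3(BJ)/def2-SVP the barrier, counted from the separated molecules, moves by 0.1 kcal/mol: the two values count as about the same; both barriers are in electronic energy in the gas phase. Next, from B3LYP-D3(BJ)/def2-SVP to B3LYP/6-31G(d)//B3LYP-D3(BJ)/def2-SVP the barrier, counted from the separated molecules, rises by 8.8 kcal/mol; both barriers are in electronic energy in the gas phase. For the third single point, from B3LYP-D3(BJ)/def2-SVP to M06-2X/6-31G(d)//B3LYP-D3(BJ)/def2-SVP the barrier, counted from the separated molecules, rises by 3.0 kcal/mol; both barriers are in electronic energy in the gas phase. And for the remaining level, from B3LYP-D3(BJ)/def2-SVP to ωB97X-D/def2-SVP//B3LYP-D3(BJ)/def2-SVP the barrier, counted from the separated molecules, rises by 4.6 kcal/mol; both barriers are in electronic energy in the gas phase.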